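The bonds to be broken and made are named by the labels of `CC(=O)c1ccc(-[n:6]2[n:1][c:2](C)[o:4][c:3]2=O)cc1>>CC(=O)c1ccc([N-:6][N+:1]#[C:2]C)cc1.O=[C:3]=[O:4]`: C2-O4 and N6-C3 break, C2-N1 and C3-O4 change in order, and every bond in the products joins atoms already bonded in the reactant. As drawn, from left to right, this step is a loss of carbon dioxide from a 1,3,4-oxadiazol-2(3H)-one to a nitrile imine.

The reactant `CC(=O)c1ccc(-[n:6]2[n:1][c:2](C)[o:4][c:3]2=O)cc1` is built on a five-membered ring that runs from N6 to N1, C2, O4 and C3, and back to N6. N6 bears an aryl group, a benzene ring with an acetyl group at the position para to N6. N1 is bonded only to N6 and C2, and it is drawn with a double bond to C2. C2 bears a methyl group and is also joined to O4. C3 is a carbonyl carbon: it is bonded to O4 and N6, and it carries a doubly bonded oxygen that has no label. The reactant is drawn with formal charges on none of its atoms.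

Breaking C2-O4 and N6-C3 opens the ring at two places and divides it into two fragments: N6, N1 and C2 in one, C3 and both of its oxygens in the other. In `C[C:2]#[N+:1][N-:6]c1ccc(C(C)=O)cc1`, C2-N1 is drawn as a triple bond, N1 bears a formal positive charge, and N6 bears a formal negative charge. The aryl group stays on N6 and the methyl group stays on C2. In `O=[C:3]=[O:4]`, C3-O4 rises to a double bond, and C3 stands between two doubly bonded oxygens. The nitrogen-nitrogen bond is drawn single on both sides of the arrow.

In this class one molecule passes through the saddle point; level, geometries and harmonic frequencies: B3LYP-D3(BJ)/def2-SVP, gas phase; both barriers count from the reactant at its lowest located minimum. Added here is the change in zero-point energy, the energy that a molecule's vibrations keep even at absolute zero. This reaction's barrier: 53.3 kcal/mol in electronic energy, 49.7 kcal/mol with zero-point energy; the correction is -3.6 kcal/mol. 83 reactions of the class are counted: their median correction is -3.3 kcal/mol, and four of five run from -3.6 kcal/mol to -3.0 kcal/mol. For a further reaction of the class: its electronic barrier less 3.3 kcal/mol, margin 0.3 kcal/mol: enough in at least four of five counted reactions. 53.3 kcal/mol less 3.3 kcal/mol leaves 50.0 kcal/mol; computed: 49.7 kcal/mol; the gap, 0.3 kcal/mol, lies inside the margin.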